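The reacting carbons of `C[c:11]1[n:6][n:1][cH:3][n:7][n:5]1` are C11, which bears a methyl group, and C3, which bears a hydrogen; in the six-membered ring they are separated by N6 and N1 on one side and by N5 and N7 on the other. In `CS[C:4]#[C:9]C` the triple bond C4-C9 carries a methylthio group on C4 and a methyl group on C9. The step as drawn is `C[c:11]1[n:6][n:1][cH:3][n:7][n:5]1.CS[C:4]#[C:9]C>>CS[C:4]1=[C:9](C)[C@:11]2(C)[N:6]=[N:1][C@H:3]1[N:7]=[N:5]2`. As drawn, from left to right, this step is a Diels-Alder reaction of an azine with an alkyne. Two bonds form, C11-C9 and C3-C4, and C4-C9 becomes a double bond. C11-N5, C11-N6, N1-C3 and N7-C3 each drop to a single bond, while N5-N7 and N6-N1 each rise to a double bond. New in the product `CS[C:4]1=[C:9](C)[C@:11]2(C)[N:6]=[N:1][C@H:3]1[N:7]=[N:5]2` is a bicyclic skeleton: the bridgeheads C11 and C3 are linked by three two-atom bridges, N6-N1, N5-N7 and C9-C4. Each bridgehead now has four single bonds. Gas phase, electronic energies, barriers from the separated molecules; the geometries come from B3LYP-D3(BJ)/def2-SVP. At B3LYP-D3(BJ)/def2-SVP this step's barrier is 15.0 kcal/mol, at B3LYP-D3(BJ)/def2-TZVP 18.1 kcal/mol: a move by +3.1 kcal/mol. The median move among 182 steps of its class computed alike is +3.0 kcal/mol; between +2.5 kcal/mol and +4.0 kcal/mol fall eight of ten moves: this step lies inside that span. On a next step computed alike the B3LYP-D3(BJ)/def2-SVP barrier and the class's median together estimate the barrier that B3LYP-D3(BJ)/def2-TZVP would give, allowance 1.0 kcal/mol: eight of ten or more of the steps counted came within the allowance. Taken as it is, this step's barrier at B3LYP-D3(BJ)/def2-SVP misses the one at B3LYP-D3(BJ)/def2-TZVP by 3.1 kcal/mol; the class's median added gives a sum of 18.0 kcal/mol, 0.1 kcal/mol away: within the allowance. The 182 steps counted include this step.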